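Question: for the step `CCC(=O)[C:9]1=[CH:5][CH2:7][S:1](=O)(=O)[C@H:2]1C>>CCC(=O)/[C:9]([CH:5]=[CH2:7])=[CH:2]/C.O=[S:1]=O`, how high is the barrier and what does the transition state look like?

The forecaster could see the structures, the bonds that change, the level and the medium, and it could see no number of the calculation. The structures alone give this much. The reactant is a five-membered ring. In that ring, S1 carries two oxygens and is joined to C7 and to C2, while C7 is joined to C5, C5 to C9, and C9 back to C2. The ring double bond lies between C9 and C5. C2 bears a methyl group, C9 bears the propanoyl group, and C7 is a methylene. On the right of the arrow stand sulfur dioxide and an open chain. C7-S1 and C2-S1 break. C7-C5 rises to a double bond, C9-C2 rises to a double bond, and C5-C9 drops to a single bond. The propanoyl group stays on C9 and the methyl group stays on C2, so both stand on the carbons of the new double bond at C9-C2. The step drawn here, read from left to right, is a cheletropic loss of sulfur dioxide from a 3-sulfolene to a diene.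

The forecaster started from the barrier of the unsubstituted parent ring. It expected the two groups to trim that barrier a little. The forecaster reasoned that the propanoyl group would pull electron density out of the developing diene. The forecaster thought that the methyl group on C2 would help as well.

The same methyl group would also shape the geometry. The forecaster reasoned that it would stabilise radical or cationic character at C2. The forecaster concluded that C2-S1 should be the more stretched of the two bonds at the transition state. With only a methylene at its carbon, C7-S1 was expected to stretch less. Both bonds were expected to be lengthened yet still unbroken. Finally, the forecaster judged that the transition state would lie roughly midway between the two ends of the path, a central one.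

The answer begins with the energy. Energies are given in electronic energy at PBE0-D3(BJ)/def2-SVP//B3LYP-D3(BJ)/def2-SVP in the gas phase, unless something else is named, and a barrier is counted from the minimum at the reactant end of the path. For this step the calculation gives a 31.0 kcal/mol barrier in electronic energy above the minimum at the reactant end of the path at PBE0-D3(BJ)/def2-SVP//B3LYP-D3(BJ)/def2-SVP in the gas phase. The blind forecast of 31.0 kcal/mol for the barrier in electronic energy above the minimum at the reactant end of the path at PBE0-D3(BJ)/def2-SVP//B3LYP-D3(BJ)/def2-SVP in the gas phase came out exactly right, which counts as a hit. The step as a whole comes with a reaction energy in electronic energy between the minima at the two ends of the path at PBE0-D3(BJ)/def2-SVP//B3LYP-D3(BJ)/def2-SVP in the gas phase that comes to 14.8 kcal/mol.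

The saddle point has a single imaginary frequency of 302i cm-1, and the path runs in one stage. The optimised structures have C7-S1 measuring 1.84 Å at the reactant end of the path and C7-S1 measuring 2.44 Å at the transition state. The forecast of 2.30 Å for C7-S1 came out 0.14 Å too short, which counts as a hit. For the other carbon-sulfur bond, the path runs from C2-S1 measuring 1.85 Å at the reactant end of the path to C2-S1 measuring 2.29 Å at the transition state. The forecast of 2.55 Å for C2-S1 came out 0.26 Å too long. The forecast that C2-S1 would be the more stretched of the two bonds does not hold: C7-S1 is stretched further.

Next, bond orders are Wiberg bond orders in the IAO basis and charges are IAO charges, at B3LYP-D3(BJ)/def2-SVP. Bond by bond, the calculation shows C7-S1 with a bond order of 0.28 at the transition state and C2-S1 with a bond order of 0.35. Among the carbon-carbon bonds of the old ring, it shows C7-C5 with a bond order of 1.45, C9-C2 with a bond order of 1.30 and C5-C9 with a bond order of 1.41. As for charge, the calculation places 1.90 e on S1 at the reactant end of the path and 1.50 e on S1 at the transition state. C7-S1 has made 63% of its change in bond order, and C2-S1 has made 54% of its change in bond order. On average the two breaking bonds stand at 58% of their change in bond order. The blind forecast that the transition state would be central holds: this is a central transition state.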